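`[CH:6]#[N+:4][S-:3].C[C:1](C)=[CH:8]c1ccccc1`

Two methyl groups sit on C1 of the alkene `C[C:1](C)=[CH:8]c1ccccc1`, and C8 carries a phenyl group and one hydrogen. In `C[C:1](C)=[CH:8]C=O` the same two methyl groups sit on C1, and a formyl group takes the place of the phenyl group on C8. The partner in both reactions is `[CH:6]#[N+:4][S-:3]`, with C6 at one end and S3 at the other. The phenyl reaction is `[CH:6]#[N+:4][S-:3].C[C:1](C)=[CH:8]c1ccccc1>>C[C:1]1(C)[CH:6]=[N:4][S:3][C@@H:8]1c1ccccc1`. C6-C1 and S3-C8 form in the same step, C1-C8 drops to a single bond, and N4-C6 drops from a triple to a double bond. The group that varies stands directly on C8, an atom that gains a bond. The drawn product is a five-membered ring.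

The forecaster reasoned that the sulfur end would donate into the empty orbital of the alkene. It expected a formyl group to lower that orbital strongly and, mistakenly, to leave C8 electron-poor; the electron-poor end of that alkene is in fact the far carbon, C1. The forecaster thought the phenyl group a much weaker acceptor of greater size. It concluded that the formyl member would have the lower barrier, and it guessed the size of the gap.

The level is ωB97M-V/def2-TZVP//B3LYP-D3(BJ)/def2-SVP in the gas phase and the energies are given in electronic energy, unless something else is named; a barrier is counted from the separated molecules. The blind forecast that the formyl member would have the lower barrier holds: the barrier in electronic energy above the separated molecules at ωB97M-V/def2-TZVP//B3LYP-D3(BJ)/def2-SVP in the gas phase for the formyl member, 9.2 kcal/mol, is lower than that for the phenyl member, 12.0 kcal/mol. As to the size, the blind forecast of 3.0 kcal/mol for the gap by which the formyl member would lie below the other, both barriers taken in electronic energy above the separated molecules at ωB97M-V/def2-TZVP//B3LYP-D3(BJ)/def2-SVP in the gas phase, came out 0.2 kcal/mol too large, which counts as a hit. Set side by side, the barrier in electronic energy above the separated molecules at ωB97M-V/def2-TZVP//B3LYP-D3(BJ)/def2-SVP in the gas phase of the phenyl member lies 2.8 kcal/mol above that of the formyl member.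

The transition states come next. The formyl member passes through a transition state in which the carbonyl group is turned s-cis to the reacting C1-C8 double bond. Of the two forming bonds, S3-C8 ends on the carbon that bears the varied group. S3-C8 at the transition state of the phenyl member, 2.97 Å, is longer than that bond at the transition state of the formyl member, 2.89 Å. The other forming bond is C6-C1, and the saddle points give both lengths. The phenyl member shows lengths of 2.19 Å for C6-C1 and 2.97 Å for S3-C8 at the transition state of the phenyl member, and the formyl member shows lengths of 2.17 Å for C6-C1 and 2.89 Å for S3-C8 at the transition state of the formyl member.

How far the bonds have come is the next question. Bond orders are Wiberg bond orders in the IAO basis, at B3LYP-D3(BJ)/def2-SVP. The two members are about the same in the C6-C1 distance, the mean share of their change in bond order that the two forming bonds have made and the synchronicity, all at the transition state. The transition state is early in both members. At the end of the step, the reaction energy in electronic energy between the separate, relaxed molecules of the two sides at ωB97M-V/def2-TZVP//B3LYP-D3(BJ)/def2-SVP in the gas phase for the formyl member, -49.1 kcal/mol, is higher than that for the phenyl member, -51.5 kcal/mol. The barriers have a second reading: the barrier in electronic energy above the separated molecules at B3LYP-D3(BJ)/def2-SVP in the gas phase for the formyl member, 4.2 kcal/mol, is lower than that for the phenyl member, 6.1 kcal/mol.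

Does the S3-C8 distance at the transition state go along with the barrier here?

In this pair the lower barrier in electronic energy above the separated molecules at ωB97M-V/def2-TZVP//B3LYP-D3(BJ)/def2-SVP in the gas phase goes with the shorter S3-C8 distance at the transition state.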